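`CC(C)(c1cccc(C(F)(F)F)c1)[CH:4]=[O+:9][BH3-:7]`

A bond between H7 and C4 has to be made and the bond between B7 and H7 has to be broken in `CC(C)(c1cccc(C(F)(F)F)c1)[CH:4]=[O+:9][BH3-:7]>>CC(C)(c1cccc(C(F)(F)F)c1)[CH2:4][O:9][BH2:7]`. The step drawn here, read from left to right, is a hydride shift from boron to carbon in the Lewis adduct of a borane and a carbonyl compound. The carbonyl part of the reactant is an aldehyde: C4 carries one hydrogen, is double-bonded to O9, and is joined to a carbon that bears two methyl groups and a benzene ring. On that ring a trifluoromethyl group stands meta to the point of attachment. O9 is bonded to C4 and to B7 and carries a positive formal charge. B7 carries a negative formal charge and three hydrogens, H7 among them, and the two formal charges cancel across the reactant. H7 passes from B7 to C4. C4 then bears two hydrogens, the former H7 and the one it had in the reactant, and C4-O9 drops to a single bond. In the product C4 is a methylene carbon that links O9 to the carbon with the two methyl groups. B7 has three neighbours there: O9 and two hydrogens. No atom of the product carries a formal charge.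

The zero of every barrier is the reactant at its lowest located minimum; every structure stays as optimised in the gas phase; a solvent model changes the energy alone; every barrier here is an electronic energy at B3LYP-D3(BJ)/def2-SVP. From the gas phase to a conductor-like polarizable continuum model of acetonitrile this step's barrier goes from 15.0 kcal/mol to 18.4 kcal/mol; the shift with the change of medium is +3.4 kcal/mol. Among the steps counted for the class, 257 in all, the shift of the barrier has +2.8 kcal/mol as its median and +2.0 kcal/mol to +3.4 kcal/mol as the span of eight in ten; this step is one of the counted; it lies at the upper edge of that span. For a further step that belongs to this class, the barrier in the gas phase plus 2.8 kcal/mol serves as the estimate of the one in the conductor-like model of acetonitrile; the margin on that is 0.8 kcal/mol, the span's greatest distance from the median; the margin is as wide as the shift scatters in the class and says nothing of a model's accuracy. With this step's own numbers the rule reads 15.0 kcal/mol plus 2.8 kcal/mol, or 17.8 kcal/mol; in the conductor-like model of acetonitrile the calculation finds 18.4 kcal/mol; the two lie 0.6 kcal/mol apart, inside the margin; the barrier in the gas phase, left as it is, lies 3.4 kcal/mol from the value computed in the conductor-like model of acetonitrile.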